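Look at this reaction with me: `CC[C@@:1]1(C(F)F)[CH2:2][C:6](=O)[O:7]1>>CC[C:1](C(F)F)=[O:7].O=[C:6]=[CH2:2]`. What sits on the reacting atoms? C1 carries an ethyl group and a difluoromethyl group, and it is bonded to the ring oxygen O7. C2 is a methylene group between C1 and C6. C6 carries the carbonyl oxygen and is bonded to O7. The ring of the reactant has four members: three carbons and one oxygen.

What has to change? Compare the two sides. C2-C1 breaks and O7-C6 breaks, while C2-C6 rises to a double bond and C1-O7 rises to a double bond.

As drawn, from left to right, this step is a [2+2] cycloreversion of a beta-lactone to a ketene and a carbonyl compound.

The saddle point and the minima on both sides were optimised at B3LYP-D3(BJ)/def2-SVP, and every other level you meet today is a single point on those geometries. That leaves two open questions for you. How high is the barrier at the geometry's own level? And how far does the number differ from one level to the next?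

What follows is electronic energy at B3LYP-D3(BJ)/def2-SVP in the gas phase wherever nothing else is named, with each barrier counted from the reactant at its lowest located minimum. So, how high is it? The calculation finds a 56.1 kcal/mol barrier in electronic energy above the reactant at its lowest located minimum at B3LYP-D3(BJ)/def2-SVP in the gas phase.

Now take the other levels one at a time. What do you get at the first of them? The step comes out with a 57.0 kcal/mol barrier in electronic energy above the reactant at its lowest located minimum at B3LYP/def2-SVP//B3LYP-D3(BJ)/def2-SVP in the gas phase. The next level has a different basis set. For this single point you read a 55.6 kcal/mol barrier in electronic energy above the reactant at its lowest located minimum at B3LYP-D3(BJ)/6-31G(d)//B3LYP-D3(BJ)/def2-SVP in the gas phase. One level remains on our list. Here the step has a 60.1 kcal/mol barrier in electronic energy above the reactant at its lowest located minimum at ωB97M-V/def2-TZVP//B3LYP-D3(BJ)/def2-SVP in the gas phase.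

What about the two ends of the step, the reactant on one side and the two product molecules on the other? Take the levels in the same order. The first figure is a reaction energy of 32.1 kcal/mol in electronic energy between the separate, relaxed molecules of the two sides at B3LYP-D3(BJ)/def2-SVP in the gas phase. Then comes a reaction energy of 26.9 kcal/mol in electronic energy between the separate, relaxed molecules of the two sides at B3LYP/def2-SVP//B3LYP-D3(BJ)/def2-SVP in the gas phase. Next stands a reaction energy of 33.5 kcal/mol in electronic energy between the separate, relaxed molecules of the two sides at B3LYP-D3(BJ)/6-31G(d)//B3LYP-D3(BJ)/def2-SVP in the gas phase. The final figure is a reaction energy of 32.2 kcal/mol in electronic energy between the separate, relaxed molecules of the two sides at ωB97M-V/def2-TZVP//B3LYP-D3(BJ)/def2-SVP in the gas phase.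

Back to the barrier, then. How large is each shift against the geometry's own level? Here is the first one. In electronic energy in the gas phase, the change from B3LYP-D3(BJ)/def2-SVP to B3LYP/def2-SVP//B3LYP-D3(BJ)/def2-SVP moves the barrier, counted from the reactant at its lowest located minimum, by 0.9 kcal/mol, which counts as about the same. Now turn to the second basis set. In electronic energy in the gas phase, the change from B3LYP-D3(BJ)/def2-SVP to B3LYP-D3(BJ)/6-31G(d)//B3LYP-D3(BJ)/def2-SVP moves the barrier, counted from the reactant at its lowest located minimum, by 0.6 kcal/mol, which counts as about the same. One shift remains for you. In electronic energy in the gas phase, the change from B3LYP-D3(BJ)/def2-SVP to ωB97M-V/def2-TZVP//B3LYP-D3(BJ)/def2-SVP raises the barrier, counted from the reactant at its lowest located minimum, by 3.9 kcal/mol.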